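Two bonds have to break in `O=[S@:3]1[CH2:2][CH:6]=[CH:4][C@@H:8](c2ccc(Br)cc2)[O:7]1>>O=[S:3]=[O:7].Brc1ccc(/[CH:8]=[CH:4]/[CH:6]=[CH2:2])cc1`: C2-S3 and C8-O7. Neither is replaced by a new link between atoms that were apart; everything else that changes lies on bonds already present. The reactant is a six-membered ring of one sulfur, one oxygen and four carbons. S3 carries an oxygen outside the ring and is bonded to C2 and to O7. C2 is a methylene carbon joined to C6, C6 and C4 share the ring's double bond, and C8 bears one hydrogen and the para-bromophenyl group and closes the ring through O7. S3 and C8 are both stereocentres as drawn.

Now go round the ring bond by bond. C2-S3 breaks. C2-C6 rises to a double bond. C6-C4 drops to a single bond. C4-C8 rises to a double bond. C8-O7 breaks. O7-S3 rises to a double bond. Of the six ring bonds, none stays as drawn.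

What leaves is S3 with its two oxygens, O7 and the one outside the ring: this is sulfur dioxide, `O=S=O`. What stays is a chain of four carbons, C2, C6, C4 and C8, the diene `[CH2:2]=[CH:6]/[CH:4]=[CH:8]/c1ccc(Br)cc1`, with the para-bromophenyl group on C8 and the C4-C8 double bond drawn trans. Neither product keeps a stereocentre. The calculation links the reactant and these two products through one saddle point, and at that saddle point the reacting atoms form a ring of six atoms, in the endo arrangement. How high does this saddle point stand over the reactant?

No structure was relaxed in a solvent: each number there rests on single points at the gas-phase geometries and is set against the gas phase; energies are electronic, at B3LYP-D3(BJ)/def2-SVP, the barrier counted from the minimum at the reactant end of the path; 0.5 kcal/mol or less counts as about the same. For the loss of sulfur dioxide from the ring, the calculation gives a barrier of 16.4 kcal/mol in the gas phase. The conductor-like model lowers the barrier by 1.1 kcal/mol in acetonitrile and lowers it by 0.6 kcal/mol in toluene. SMD lowers the barrier by 0.8 kcal/mol in acetonitrile and lowers it by 0.4 kcal/mol in toluene: the second counts as about the same as in the gas phase. For each solvent the two continuum models, the conductor-like one and SMD, give barriers within 0.5 kcal/mol of each other. Charges are IAO charges. The labelled atoms are S3, O7, C2, C6, C4 and C8, the six ring atoms as drawn, and the bonds that change at them are C2-S3 and C8-O7, which break, C2-C6, C4-C8 and O7-S3, which rise to double bonds, and C6-C4, which drops to a single bond. At the transition state the labelled atoms bear about as much charge, signs aside, as at the reactant end of the path. In every 100 steps computed alike whose labelled atoms bear about as much charge, signs aside, at the transition state, acetonitrile in the conductor-like model lowers the barrier in 46, raises it in 18 and leaves it about the same in 36: this step belongs to the 46 with the lower barrier; in SMD acetonitrile lowers this step's barrier.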